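Notes to self on the elimination from `C[Se@@](=O)CCC(=O)c1ccccc1`. The forecaster could see the drawn structures, the list of bonds that change, the method and the medium. It could see no energy, no optimised length, no bond order. The reaction as labelled is `C[Se@@:2](=[O:8])[CH2:6][CH2:4]C(=O)c1ccccc1>>C[Se:2][OH:8].O=C(c1ccccc1)[CH:4]=[CH2:6]`.

Reading the drawing: Se2 carries a methyl group, the oxygen O8 and the methylene carbon C6. C6 is joined to C4, and C4 sits next to the ketone carbon, which bears the phenyl ring. H4 is one of the hydrogens on C4. On the way to `C[Se:2][OH:8]` and `[CH2:6]=[CH:4]C(=O)c1ccccc1`, H4-O8 forms, H4-C4 breaks, C6-Se2 breaks, Se2-O8 drops to a single bond, and C4-C6 rises to a double bond. In the transition state studied, the ketone carbonyl group is s-cis to the forming C4-C6 double bond.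

Now the forecast, retold briefly. The forecaster reasoned that the hydrogen next to the ketone should be acidic. It reasoned that the new double bond would end up conjugated with the aryl ketone, and that both features should bring the barrier down compared with a plain alkyl case. It thought that the s-cis arrangement would best stabilise negative charge building on C4. It expected no resistance from the methyl group on selenium. On geometry, the forecaster argued that the oxygen should be strongly basic, so the hydrogen transfer was expected to run ahead, with H4-C4 noticeably stretched. The forecaster pictured C6-Se2 as a long and weak bond that would lengthen only moderately. The forecaster judged that the hydrogen would be less than completely handed over, and it concluded that the saddle point should count as central.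

On to the geometry of the optimised saddle point. The hydrogen and the selenium sit on the same side of C4-C6, with an angle H4-C4-C6-Se2 of -6° at the transition state. The bond to the departing hydrogen starts from an H4-C4 distance of 1.11 Å at the reactant end of the path, and the saddle point has an H4-C4 distance of 1.39 Å at the transition state. On that length, the forecast of 1.35 Å for H4-C4 was 0.04 Å too short, which counts as a hit. Its partner on the oxygen side shows an H4-O8 distance of 1.24 Å, against an H4-O8 distance of 0.98 Å at the product end of the path. The bond to selenium starts from a C6-Se2 distance of 2.02 Å at the reactant end of the path, and the optimised structure has a C6-Se2 distance of 2.21 Å at the transition state. The forecast of 2.35 Å for C6-Se2 was 0.14 Å too long, which counts as a hit.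

How far has each bond come? A convention is needed for that: by bond order is meant the Wiberg bond order in the IAO basis, by charge the IAO charge, at B3LYP-D3(BJ)/def2-SVP. For the hydrogen transfer, H4-C4 has made 53% of its change in bond order at the transition state, and H4-O8 has made 51% of its change in bond order. For the selenium side, C6-Se2 has made 20% of its change in bond order. The carbon-carbon link shows a C4-C6 bond order of 1.20. Over the set, on average the three forming and breaking bonds stand at 41% of their change in bond order. Regarding where the saddle point lies on the path, the blind forecast that the transition state would be central holds: the saddle point is central.

For the sequence, along the path H4-C4 and H4-O8 change together, and along the path C6-Se2 lags behind H4-C4. Also worth noting for later: the path has a single stage.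

Charges, each next to its starting value. The selenium goes from Se2 with a charge of 1.06 e at the reactant end of the path to Se2 with a charge of 0.87 e at the transition state. The oxygen goes from O8 with a charge of -0.87 e at the reactant end of the path to O8 with a charge of -0.72 e at the transition state.

Energies come at the end. The convention: energies are given in free energy (harmonic, 1 M) at ωB97M-V/def2-TZVP//B3LYP-D3(BJ)/def2-SVP in the gas phase, unless something else is named, and a barrier is counted from the minimum at the reactant end of the path. The two ends of the path are separated by a -2.2 kcal/mol reaction energy in free energy (harmonic, 1 M) between the minima at the two ends of the path at ωB97M-V/def2-TZVP//B3LYP-D3(BJ)/def2-SVP in the gas phase. The climb to the saddle point comes out as a 13.8 kcal/mol barrier in free energy (harmonic, 1 M) above the minimum at the reactant end of the path at ωB97M-V/def2-TZVP//B3LYP-D3(BJ)/def2-SVP in the gas phase. The blind forecast of 18.0 kcal/mol for the barrier in free energy (harmonic, 1 M) above the minimum at the reactant end of the path at ωB97M-V/def2-TZVP//B3LYP-D3(BJ)/def2-SVP in the gas phase was 4.2 kcal/mol too high.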